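In `N#Cc1cccc([N:3]=[N+:8]=[N-:1])c1.C/[CH:6]=[CH:5]/[N+](=O)[O-]>>C[C@H:6]1[N:3](c2cccc(C#N)c2)[N:8]=[N:1][C@@H:5]1[N+](=O)[O-]` two bonds have to be made, N3-C6 and N1-C5. No bond is drawn as breaking, and C6-C5 and N3-N8 each drop to a single bond. N3 is the nitrogen that carries the benzene ring with its cyano group, N1 is the bare nitrogen at the other end of the chain, and N8 stands between them. C6 carries the methyl group and C5 the nitro group, so N3 ends up on the carbon with the methyl group and N1 on the carbon with the nitro group. The product carries a five-membered ring of three nitrogens and two carbons.

The step drawn here, read from left to right, is a 1,3-dipolar cycloaddition of an azide to an alkene.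

The saddle point of this step and the minima on both sides were optimised at B3LYP-D3(BJ)/def2-SVP. Every other level here is a single point on those geometries. Three questions stay open. How high is the barrier at each level? What does the product side come to? How far does each of the other levels stand from the level of the geometry?

Unless the sentence names something else, read every energy as electronic energy at B3LYP-D3(BJ)/def2-SVP in the gas phase and every barrier as measured from the separated molecules. The two molecules face a 13.0 kcal/mol barrier above the separated molecules, in electronic energy at B3LYP-D3(BJ)/def2-SVP in the gas phase on their way to the ring.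

What does PBE0-D3(BJ)/def2-SVP make of this saddle point? On those geometries the calculation yields a 12.8 kcal/mol barrier above the separated molecules, in electronic energy at PBE0-D3(BJ)/def2-SVP//B3LYP-D3(BJ)/def2-SVP in the gas phase.

And ωB97M-V/def2-TZVP, which differs in functional and in basis set? On the same geometries the calculation arrives at an 18.7 kcal/mol barrier above the separated molecules, in electronic energy at ωB97M-V/def2-TZVP//B3LYP-D3(BJ)/def2-SVP in the gas phase.

Now the product side, with the levels in the same order. The optimised structures give a -24.7 kcal/mol reaction energy between the separate, relaxed molecules of the two sides, in electronic energy at B3LYP-D3(BJ)/def2-SVP in the gas phase. On those geometries the next level yields a -32.1 kcal/mol reaction energy between the separate, relaxed molecules of the two sides, in electronic energy at PBE0-D3(BJ)/def2-SVP//B3LYP-D3(BJ)/def2-SVP in the gas phase. On the same geometries the remaining level yields a -27.7 kcal/mol reaction energy between the separate, relaxed molecules of the two sides, in electronic energy at ωB97M-V/def2-TZVP//B3LYP-D3(BJ)/def2-SVP in the gas phase.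

That leaves the distance between the barriers, taken against the level of the geometry. Going from B3LYP-D3(BJ)/def2-SVP to PBE0-D3(BJ)/def2-SVP//B3LYP-D3(BJ)/def2-SVP, in electronic energy in the gas phase, moves the barrier, counted from the separated molecules, by 0.2 kcal/mol: the two values count as about the same. For the remaining level, going from B3LYP-D3(BJ)/def2-SVP to ωB97M-V/def2-TZVP//B3LYP-D3(BJ)/def2-SVP, in electronic energy in the gas phase, raises the barrier, counted from the separated molecules, by 5.7 kcal/mol.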